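Look at the starting molecule with me: `C=[C:8]([C:6](N)=[C:7](C)C)[NH:3]C`. You see a chain of two carbon-carbon double bonds. C8 carries an outer methylene end and the methylamino nitrogen N3. C6 carries an amino group, and C7 carries two methyl groups. Now look at what comes out: `C=[C:8]1[C-:6](N)[C:7](C)(C)[N@@H+:3]1C`. What has happened? N3 has reached round to C7, so a ring of four atoms is drawn, made of N3, C8, C6 and C7.

Read the bonds off the two drawings. N3-C7 forms. C6-C7 drops to a single bond. N3 keeps its hydrogen and its methyl group and now has four bonds, so it is drawn with a positive charge, and C6 is drawn with a negative one. The methylene end on C8 stays where it was. The reacting atoms form a ring of four atoms at the transition state.

How high is the barrier of such a closure? Before you look at this molecule's own number, ask what related reactions can tell you.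

The class is defined by the bonds that form and change their bond order (N3-C7 forms, and C6-C7 and C6-C8 change their bond order), by one reactant molecule and by the RGD1 data set, computed anew at B3LYP-D3(BJ)/def2-SVP; nothing else is shared by rule. The numbers of the class are counted over 33 of the reactions of this class from the RGD1 data set that we have computed anew, drawn by lot, each with a path of our own that joins its two ends.

You need a convention before you hear an energy: energies are given in electronic energy at ωB97M-V/def2-TZVP//B3LYP-D3(BJ)/def2-SVP in the gas phase, unless something else is named, and a barrier is counted from the minimum at the reactant end of the path. Over that sample the calculations yield a median barrier of the class of 62.9 kcal/mol in electronic energy above the minimum at the reactant end of the path. That median is the anchor. Toward the bottom of the spread stands a 10th-percentile barrier of the class of 50.2 kcal/mol. And where do the products lie? The sample has a median reaction energy of the class of 52.7 kcal/mol in electronic energy.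

Now to our molecule. What does the card say when this reaction is held back from the count? Here the class card's estimate of 63.8 kcal/mol for the barrier in electronic energy above the minimum at the reactant end of the path at ωB97M-V/def2-TZVP//B3LYP-D3(BJ)/def2-SVP in the gas phase, made without this reaction, came out 0.9 kcal/mol too high. How good is the card over its own sample? That test leaves a mean absolute error of 12.5 kcal/mol for the card's own estimate of the barrier in electronic energy (the median of the other members), each member left out in turn.

Then comes the molecule itself. For this ring closure the computed path has a 62.9 kcal/mol barrier in electronic energy above the minimum at the reactant end of the path at ωB97M-V/def2-TZVP//B3LYP-D3(BJ)/def2-SVP in the gas phase. And the charged ring at the other end? Its own path ends with a reaction energy of 53.9 kcal/mol in electronic energy between the minima at the two ends of the path at ωB97M-V/def2-TZVP//B3LYP-D3(BJ)/def2-SVP in the gas phase. As for the place of the summit on that path, the saddle point is late.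

The lengths remain. How close has N3 come to C7 at the top? Begin again with the sample, which has a median N3-C7 length of 1.84 Å at the transition states of the class. Its spread runs from a 10th-percentile N3-C7 length of 1.74 Å to a 90th-percentile N3-C7 length of 1.94 Å. For our molecule, the class card's estimate of 1.85 Å for N3-C7 at the transition state, made without this reaction, came out 0.02 Å too long. The optimised saddle point of this reaction has an N3-C7 distance of 1.83 Å at the transition state.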